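`[CH:9]#[N+:7][CH2-:8].C/[CH:3]=[CH:2]/C(F)(F)F`

Two bonds have to be made: C9-C3 forms and C8-C2 forms. Nothing breaks outright. I start with the partners. One is `[CH:9]#[N+:7][CH2-:8]`, three heavy atoms in a row, with the formal negative charge on the methylene end C8 and the formal positive charge on N7. The other is `C/[CH:3]=[CH:2]/C(F)(F)F`, an alkene with a methyl group on C3 and a trifluoromethyl group on C2. I join the ends. C9 goes to the methyl-bearing carbon, C8 to the carbon with the trifluoromethyl group. C3-C2 drops to a single bond. The formal charges are gone. What I get is `C[C@H:3]1[CH:9]=[N:7][CH2:8][C@@H:2]1C(F)(F)F`, a five-membered ring made of C3, C9, N7, C8 and C2, with a double bond drawn between C9 and N7. That is the step, written whole as `[CH:9]#[N+:7][CH2-:8].C/[CH:3]=[CH:2]/C(F)(F)F>>C[C@H:3]1[CH:9]=[N:7][CH2:8][C@@H:2]1C(F)(F)F`.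

Now the energy. The saddle point and the minima on both sides were optimised at B3LYP-D3(BJ)/def2-SVP; every other level is a single point on those geometries. I fix the convention: energies are given in electronic energy at B3LYP-D3(BJ)/def2-SVP in the gas phase, unless something else is named, and a barrier is counted from the separated molecules. How high is the barrier, and how does the number differ from level to level?

I take the shifts one level at a time. Set against B3LYP-D3(BJ)/def2-SVP, B3LYP/6-31G(d)//B3LYP-D3(BJ)/def2-SVP raises the barrier, counted from the separated molecules, by 5.5 kcal/mol, both in electronic energy in the gas phase. Next level: set against B3LYP-D3(BJ)/def2-SVP, M06-2X/6-311+G(d,p)//B3LYP-D3(BJ)/def2-SVP moves the barrier, counted from the separated molecules, by 0.9 kcal/mol, which counts as about the same, both in electronic energy in the gas phase. Then the three remaining ones. Set against B3LYP-D3(BJ)/def2-SVP, ωB97M-V/def2-TZVP//B3LYP-D3(BJ)/def2-SVP raises the barrier, counted from the separated molecules, by 2.8 kcal/mol, both in electronic energy in the gas phase. Set against B3LYP-D3(BJ)/def2-SVP, ωB97X-D/6-311+G(d,p)//B3LYP-D3(BJ)/def2-SVP raises the barrier, counted from the separated molecules, by 2.8 kcal/mol, both in electronic energy in the gas phase. Set against B3LYP-D3(BJ)/def2-SVP, ωB97X-D/def2-TZVP//B3LYP-D3(BJ)/def2-SVP raises the barrier, counted from the separated molecules, by 4.6 kcal/mol, both in electronic energy in the gas phase.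

Now the barriers themselves, beginning with the geometry's own level. For this cycloaddition, on the geometries optimised at B3LYP-D3(BJ)/def2-SVP, the saddle point's and those of the minima on both sides, the barrier in electronic energy above the separated molecules in the gas phase comes to 1.8 kcal/mol at B3LYP-D3(BJ)/def2-SVP, 7.3 kcal/mol at B3LYP/6-31G(d), 2.7 kcal/mol at M06-2X/6-311+G(d,p), 4.5 kcal/mol at ωB97M-V/def2-TZVP, 4.6 kcal/mol at ωB97X-D/6-311+G(d,p) and 6.3 kcal/mol at ωB97X-D/def2-TZVP.

What does closing the ring give back? I go through the same list. With the geometry's own level comes a reaction energy of -72.2 kcal/mol in electronic energy between the separate, relaxed molecules of the two sides at B3LYP-D3(BJ)/def2-SVP in the gas phase. The next entry is a reaction energy of -69.1 kcal/mol in electronic energy between the separate, relaxed molecules of the two sides at B3LYP/6-31G(d)//B3LYP-D3(BJ)/def2-SVP in the gas phase. Then I note a reaction energy of -77.2 kcal/mol in electronic energy between the separate, relaxed molecules of the two sides at M06-2X/6-311+G(d,p)//B3LYP-D3(BJ)/def2-SVP in the gas phase. After it stands a reaction energy of -77.8 kcal/mol in electronic energy between the separate, relaxed molecules of the two sides at ωB97M-V/def2-TZVP//B3LYP-D3(BJ)/def2-SVP in the gas phase. The fifth entry is a reaction energy of -78.4 kcal/mol in electronic energy between the separate, relaxed molecules of the two sides at ωB97X-D/6-311+G(d,p)//B3LYP-D3(BJ)/def2-SVP in the gas phase. I close the list with a reaction energy of -76.1 kcal/mol in electronic energy between the separate, relaxed molecules of the two sides at ωB97X-D/def2-TZVP//B3LYP-D3(BJ)/def2-SVP in the gas phase.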